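`c12oc(cc1cccc2)C(N(c1[c:4]cc(cn1)[N+]([O-])=O)C[CH:7]=[CH2:3])=O`

A: What happens when the radical on this pyridine ring meets the allyl group of the same molecule?

B: How far apart do C3 and C4 stand at the saddle point, and how high is the barrier? Begin with the drawing: `c12oc(cc1cccc2)C(N(c1[c:4]cc(cn1)[N+]([O-])=O)C[CH:7]=[CH2:3])=O>>c1c2cc(oc2ccc1)C(=O)N1c2ncc(c[c:4]2[CH2:3][CH:7]C1)[N+]([O-])=O`

The step is a closure of a six-membered ring by an aryl radical at an allyl group.

In the reactant, C4 is the ring carbon that carries the radical, and it stands next to the ring carbon bonded to the amide nitrogen. That nitrogen bears the allyl group: a methylene, then C7, then the terminal methylene C3, with a double bond between C7 and C3. The nitrogen also carries the carbonyl group joined to the benzofuran. The nitro group sits on the pyridine ring, with a single ring carbon between its position and C4.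

What has to change? C3-C4 forms as the new bond. C3-C7 becomes a single bond. No bond breaks in the drawing, and in the product the radical centre is C7, inside the new ring.

Two questions stay open: how far apart are C3 and C4 at the transition state, and how long is C3-C7 there? The yardstick for the second question is the drawn double bond, with a C3-C7 separation of 1.32 Å at the path's reactant end. The computed saddle point has C3-C4 of length 2.32 Å at the transition state, next to C3-C7 measuring 1.34 Å in the transition state. Set beside these, the new ring carries C3-C4 measuring 1.51 Å at the path's product end, with C3-C7 measuring 1.49 Å at the path's end.

What does it cost to reach that saddle point, and how does the product compare in energy? For the energies, the zero is the minimum at the start of the path, in gas-phase electronic energy. Behind structures and energies stands a neural network potential named OrbMol v2. The closure comes with a barrier of 5.0 kcal/mol. The balance of the step is a -40.2 kcal/mol reaction energy, between the minima at either end. The path started from a single starting conformer. The potential aims to copy ωB97M-V with def2-TZVPD.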